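Student: how do I judge, from the drawn structures alone, how high the barrier of this cyano shift is and what kind of transition state it has?

Let me set the problem properly. The reaction is `C[CH:5]([C:7]#N)[CH:9]=[O:8]>>C/[CH:5]=[CH:9]\[O:8][C:7]#N`. For the convention, what follows is electronic energy at B3LYP-D3/TZVP in the gas phase wherever nothing else is named, with each barrier counted from the reactant as the data set optimised it on its own. The RGD1 data set reports no path followed from this saddle point at a DFT level; it assigned the saddle point to this reaction with a trained classifier; the energies, at B3LYP-D3/TZVP, are the set's own, and the bond orders and charges are ours, at B3LYP-D3(BJ)/def2-SVP on the set's geometries. Wanted are the barrier and the position of the transition state between the two sides.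

Begin with what the drawings show. In the reactant, C5 carries a methyl group, a hydrogen, the cyano carbon C7 and the aldehyde carbon C9, and C9 is doubly bonded to O8. In the product, the cyano group sits on oxygen. Between the two pictures C7-O8 forms and C5-C7 breaks. C5-C9 rises to a double bond, and C9-O8 drops to a single bond. The reacting atoms are C5, C9, O8 and C7, so the transition state holds a ring of four atoms, with C7 bridging the two ends of a chain of three atoms.

What would one expect from this alone? The forecaster reasoned that the cyano group should migrate well, because its linear carbon could interact with both ends at once. It thought that the triple bond could take up some negative charge while the aldehyde part gained enolate character. The forecaster judged that a four-membered arrangement would demand considerable energy all the same, and it expected one bond to be largely broken while the other had not formed. It thought that the methyl group on C5 would help only slightly. For the geometry, the forecaster pictured both changing bonds as long, and it expected the bond to oxygen to be the less stretched of the two because oxygen is small.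

Now the height of the climb. The calculation gives a barrier of 90.6 kcal/mol in electronic energy at B3LYP-D3/TZVP in the gas phase (above the reactant as the data set optimised it on its own). On the barrier: the blind forecast of 45.0 kcal/mol for the barrier in electronic energy at B3LYP-D3/TZVP in the gas phase (above the reactant as the data set optimised it on its own) was 45.6 kcal/mol too low. The two sides differ as well, and the calculation gives a reaction energy in electronic energy at B3LYP-D3/TZVP in the gas phase (between the molecules of the two sides, each as the data set optimised it on its own) that comes to 26.7 kcal/mol. For the way back it gives a reverse barrier in electronic energy at B3LYP-D3/TZVP in the gas phase (above the product as the data set optimised it on its own) that comes to 63.9 kcal/mol.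

Next, the shape of the ring at the saddle point. The calculated geometry has C7-O8 at 1.50 Å and C5-C7 at 1.90 Å at the transition state. On the bond to oxygen: the forecast of 1.95 Å for C7-O8 was 0.45 Å too long. On the bond to carbon: the forecast of 2.10 Å for C5-C7 was 0.20 Å too long.

Distances alone do not say how much bonding is there, so turn to bond orders; here charges are IAO charges and bond orders are Wiberg bond orders in the IAO basis, at B3LYP-D3(BJ)/def2-SVP on the data set's geometries. The bridging carbon shows a bond order of 0.78 for C7-O8 at the transition state and a bond order of 0.48 for C5-C7. On how far each has changed: C7-O8 stands at 66% of its change in bond order, and C5-C7 stands at 53% of its change in bond order. The forecaster's guess that one bond would be largely broken while the other had not formed does not hold. The chain of three atoms shows a bond order of 1.33 for C5-C9 and a bond order of 1.35 for C9-O8. For the four changes as a whole the calculation gives a synchronicity of 0.89 at the transition state. The question of charge within the ring is answered by a charge of 0.20 e on C7 at the transition state, a charge of -0.25 e on C5 and a charge of -0.24 e on O8.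

That leaves the position of the saddle point between the two sides. On the two bonds to C7: on average the two forming and breaking bonds stand at 60% of their change in bond order. On the position itself: this is a central transition state.

The answer: a barrier of 90.6 kcal/mol in electronic energy at B3LYP-D3/TZVP in the gas phase (above the reactant as the data set optimised it on its own); a central transition state.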